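`CC(=O)[N-:9][N+:3](C)=[CH2:8].CNC(=O)[CH:1]=[CH2:6]`

C8-C6 and N9-C1 are the new bonds to be made in `CC(=O)[N-:9][N+:3](C)=[CH2:8].CNC(=O)[CH:1]=[CH2:6]>>CNC(=O)[C@H:1]1[N:9](C(C)=O)[N:3](C)[CH2:8][CH2:6]1`, while C8-N3 and C6-C1 each drops to a single bond.

The step drawn here, read from left to right, is a 1,3-dipolar cycloaddition of an azomethine imine to an alkene.

What does the left side hold? The first molecule, `CC(=O)[N-:9][N+:3](C)=[CH2:8]`, is an open chain of charged nitrogens. N3 carries a formal positive charge, a methyl group and a double bond to the methylene carbon C8, and it is joined to N9. N9 carries a formal negative charge and an acetyl group. The second molecule, `CNC(=O)[CH:1]=[CH2:6]`, is a terminal alkene: C6 is its methylene end, double-bonded to C1, and C1 carries one hydrogen and the methylcarbamoyl group.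

What stands on the right? The one product, `CNC(=O)[C@H:1]1[N:9](C(C)=O)[N:3](C)[CH2:8][CH2:6]1`, has a five-membered ring of three carbons and two adjacent nitrogens. The methylcarbamoyl group stands on a ring carbon, and that carbon is drawn as a stereocentre.

Which atoms do the new bonds join? C8-C6 forms between the two methylene carbons. N9-C1 forms between the acetyl-bearing nitrogen and the carbon with the methylcarbamoyl group. N3 and N9 are neutral on the product side.

The energies are electronic, in the gas phase; a reaction energy is the difference between the separate, relaxed molecules of the two sides; only the level of the energy changes: the geometries are those of B3LYP-D3(BJ)/def2-SVP. This step's reaction energy reads -55.3 kcal/mol at B3LYP-D3(BJ)/def2-SVP and -55.6 kcal/mol at ωB97M-V/def2-TZVP; the shift is -0.3 kcal/mol. Among the 238 steps counted for this class, the median shift is -1.9 kcal/mol and eight of ten fall between -2.9 kcal/mol and -0.7 kcal/mol; among those counted, this step lies over that span. Given a further step of the class, the reaction energy at ωB97M-V/def2-TZVP is estimated as the one at B3LYP-D3(BJ)/def2-SVP less 1.9 kcal/mol; the margin is 1.2 kcal/mol (how far the span above reaches from its median); such a margin covers the move from one level to the other and says nothing of the error left at the second. Applied to this step, the rule turns -55.3 kcal/mol into -57.2 kcal/mol (less 1.9 kcal/mol); the calculation at ωB97M-V/def2-TZVP has -55.6 kcal/mol, a gap of 1.6 kcal/mol, outside the margin.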